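`C[SiH2:3][CH2:9][C@H:8](c1cccc(C(F)(F)F)c1)[F:4]`

Start with the drawing. C8 carries F4, a hydrogen and an aryl ring with a trifluoromethyl group in the meta position. Its neighbour C9 is a methylene end bonded to Si3, and Si3 holds a methyl group and two hydrogens. So silicon and fluorine sit on adjacent carbons. The step is drawn as `C[SiH2:3][CH2:9][C@H:8](c1cccc(C(F)(F)F)c1)[F:4]>>C[SiH2:3][F:4].FC(F)(F)c1cccc([CH:8]=[CH2:9])c1`. The step drawn here, read from left to right, is a four-centre beta-elimination of a 2-substituted ethylsilane. Comparing the two sides, Si3-F4 forms, Si3-C9 breaks, C8-F4 breaks, and C9-C8 rises to a double bond.

The forecaster reasoned that the tight four-centre geometry and the charge separation at C8 would be the obstacles. It thought that silicon and the aryl ring should help fluoride leave, and that the trifluoromethyl group would work slightly against them. The forecaster pictured F4 as the mobile partner that would lean toward Si3 as its bond to C8 stretched. It expected Si3-F4 to change before Si3-C9. It reasoned that partial loss of fluoride balanced against partial bonding to silicon would put the transition state midway along the path. It concluded that the path would run in two stages through one transition state, with fluorine transfer first and cleavage of Si3-C9 second.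

Now the path itself. Unless something else is named, an energy here is an electronic energy at B3LYP-D3(BJ)/def2-SVP in the gas phase and a barrier is counted from the minimum at the reactant end of the path. The charges are IAO charges and the bond orders are of Wiberg's kind, in the IAO basis. Take F4 and its partners Si3 and C8: the point at 3% of the stretch of the path in which the bonds change has an electronic energy at B3LYP-D3(BJ)/def2-SVP in the gas phase of 8.0 kcal/mol above the minimum at the reactant end of the path, with 2.50 Å for Si3-F4 (bond order 0.06), 1.91 Å for Si3-C9 (0.86), 1.43 Å for C8-F4 (0.81).

Where does the transition state lie? 51% of the stretch of the path in which the bonds change lies before the transition state. The blind forecast that the transition state would be central holds: early or late is judged here by the bond orders: on average the three forming and breaking bonds have come 50% of their way at the transition state (early under 40%, late over 60%), which makes it central; the place on the way, in per cent of the stretch, is a second measure.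

How high does it stand? The calculation gives a barrier of 32.7 kcal/mol above the minimum at the reactant end of the path, in electronic energy at ωB97M-V/def2-TZVP//B3LYP-D3(BJ)/def2-SVP in the gas phase. Beside it stands a barrier of 34.1 kcal/mol above the minimum at the reactant end of the path, in electronic energy at B3LYP-D3(BJ)/def2-SVP in the gas phase. The blind forecast of 35.0 kcal/mol for the barrier in electronic energy above the minimum at the reactant end of the path at B3LYP-D3(BJ)/def2-SVP in the gas phase lies 0.9 kcal/mol over the calculated value and counts as a hit.

Do the bonds change together or one after the other? C8-F4 has made half of its change by 46% of the stretch of the path in which the bonds change; Si3-F4 has made half of its change by 50% of that stretch; Si3-C9 has made half of its change by 59% of that stretch. At the transition state, C8-F4 is further along than Si3-C9. Now the sequence. The blind forecast that Si3-F4 would change before Si3-C9 along the path has the numbers leaning in its favour: they put Si3-F4 ahead, though not by enough on every measure for a firm call. As for the shape of the path, the forecast that the path would run in two stages does not hold: the path has a single stage.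

Then, with Si3, F4 and C8 in view, the point at 75% of the stretch of the path in which the bonds change has an electronic energy at B3LYP-D3(BJ)/def2-SVP in the gas phase of 21.5 kcal/mol above the minimum at the reactant end of the path, with 1.72 Å for Si3-F4 (bond order 0.58), 2.36 Å for Si3-C9 (0.24), 2.20 Å for C8-F4 (0.06). The point at 75% of that stretch is not the path's end: its energy stands 41.3 kcal/mol above the minimum at the product end of the path. The whole step comes to a reaction energy of -19.8 kcal/mol between the minima at the two ends of the path, in electronic energy at B3LYP-D3(BJ)/def2-SVP in the gas phase.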